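Notes to self, starting from the drawing, with the groups at the reacting atoms: `O=[N+]([O-])c1ccc(-c2ccc(-[c:8]3[o:3][c:1](=O)[s:9][n:7]3)cc2)cc1>>O=[C:1]=[O:3].O=[N+]([O-])c1ccc(-c2ccc([C:8]#[N+:7][S-:9])cc2)cc1`. The step drawn here, read from left to right, is a loss of carbon dioxide from a 1,3,4-oxathiazol-2-one to a nitrile sulfide.

The reactant is a five-membered ring holding one oxygen, one sulfur, one nitrogen and two carbons. Going round it: C8, O3, C1, S9, N7, and back to C8. C8 is the one ring atom with a carbon substituent: it bears a phenyl ring, and that phenyl carries at its para position a second phenyl ring, which has a nitro group para to the link between the two rings. C1 carries the exocyclic carbonyl oxygen, so its three neighbours are that oxygen, O3 and S9. O3 and S9 have nothing beyond their two ring bonds. N7 has no substituent either: its neighbours are C8 and S9. The ring itself has no formal charges; the plus and minus drawn in the reactant both belong to the nitro group, and neither phenyl ring nor the nitro group has a bond that changes.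

Two bonds break: C8-O3 and S9-C1. Both are ring bonds, and losing them splits the ring into one fragment made of C1, O3 and the carbonyl oxygen, and another made of C8, N7 and S9. C1-O3 rises to a double bond, so C1 now bears two doubly bonded oxygens: that fragment is the carbon dioxide. In the other product, C8-N7 is a triple bond, N7 carries a formal plus, S9 is the chain end with a formal minus, and C8 still bears the aryl group.

Both barriers are electronic energies in the gas phase, counted from the reactant at its lowest located minimum, on geometries from B3LYP-D3(BJ)/def2-SVP. This step's barrier is 34.3 kcal/mol at B3LYP-D3(BJ)/def2-SVP and 33.7 kcal/mol at B3LYP-D3(BJ)/def2-TZVP: it moves by -0.6 kcal/mol. The 97 steps of its class computed alike show -0.6 kcal/mol in the median for that change, eight of ten between -0.8 kcal/mol and -0.3 kcal/mol: this step lies inside that span. For a next step of this class computed alike: add the class's median to the barrier at B3LYP-D3(BJ)/def2-SVP and allow for 0.3 kcal/mol: so near the sum came to the barrier at B3LYP-D3(BJ)/def2-TZVP in eight of ten or more of these steps. For this step the sum is 33.7 kcal/mol and the barrier at B3LYP-D3(BJ)/def2-TZVP 33.7 kcal/mol: 0.0 kcal/mol apart, within the allowance. On the same geometries the more reliable ωB97M-V/def2-TZVP gives this step a barrier of 42.1 kcal/mol.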